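Question: how high is the barrier for loss of dihydrogen from `C[C@H]1CN1CC#N`, and how near does a class of related reactions come to it when this case is left out?

Three bonds are at stake in `C[C@H:7]1C[N:1]1[CH2:9]C#N>>C[C:7]1=[N+:1]([CH-:9]C#N)C1.[H][H]`. H7-H9 forms, while C9-H9 breaks and C7-H7 breaks. Which other reactions change the same bonds? That question is taken up once the case itself has been read.

The reactant `C[C@H:7]1C[N:1]1[CH2:9]C#N` is a three-membered ring that holds one nitrogen. N1 is bonded to the ring carbon C7, to the other ring carbon, and to C9 outside the ring. C7 bears a methyl group and H7. C9 bears a cyano group and H9. The two hydrogens thus stand on the two carbons that flank N1, and they leave as `[H][H]`. What stays is `C[C:7]1=[N+:1]([CH-:9]C#N)C1`, in which the ring is kept. As drawn, C7-N1 rises to a double bond, N1 has a formal positive charge and C9 a formal negative one.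

How high is the climb to the point where the two hydrogens depart? On the convention of the energies: barriers are counted from the minimum at the reactant end of the path; unless something else is named they are given in electronic energy, in the gas phase, at ωB97M-V/def2-TZVP//B3LYP-D3(BJ)/def2-SVP. For this reaction the calculation finds a barrier of 85.8 kcal/mol in electronic energy above the minimum at the reactant end of the path at ωB97M-V/def2-TZVP//B3LYP-D3(BJ)/def2-SVP in the gas phase. Where does the path end? The product side shows a reaction energy of 69.4 kcal/mol in electronic energy between the minima at the two ends of the path at ωB97M-V/def2-TZVP//B3LYP-D3(BJ)/def2-SVP in the gas phase. On the place of the saddle point along the path, this is a late transition state.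

Now the question from the start. What makes up the group of reactions to compare with, and how many are counted?

What makes these reactions one class: H7-H9 forms, C9-H9 and C7-H7 break, and C7-N1 changes its bond order; one reactant molecule; the data set of Grambow, Pattanaik and Green, computed anew at B3LYP-D3(BJ)/def2-SVP. Nothing else is shared by rule. The numbers of the class are counted over 35 of the reactions of this class from the data set of Grambow, Pattanaik and Green that we have computed anew, each with a path of our own that joins its two ends.

Where do the barriers of that group lie? The anchor is a median barrier of the class of 89.1 kcal/mol in electronic energy above the minimum at the reactant end of the path. The spread around it is marked by a 10th-percentile barrier of the class of 78.1 kcal/mol and by a 90th-percentile barrier of the class of 92.9 kcal/mol.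

What does the card say for the present case when it has not seen it? Here the class card's estimate of 89.1 kcal/mol for the barrier in electronic energy above the minimum at the reactant end of the path at ωB97M-V/def2-TZVP//B3LYP-D3(BJ)/def2-SVP in the gas phase, made without this reaction, came out 3.3 kcal/mol too high. How good is such an estimate over the counted reactions? The count yields a mean absolute error of 5.1 kcal/mol for the card's own estimate of the barrier in electronic energy (the median of the other members), each member left out in turn.

The lengths remain. How far have the two carbon-hydrogen bonds stretched in the group? Its saddle points show a 10th-percentile C7-H7 length of 1.67 Å at the transition states of the class and a 90th-percentile C7-H7 length of 1.84 Å, and for the other breaking bond a 10th-percentile C9-H9 length of 1.73 Å. The optimised saddle point of this reaction has lengths of 0.90 Å for H7-H9 and 1.88 Å for C9-H9 and 1.68 Å for C7-H7 at the transition state. For the new bond, the class card's estimate of 0.90 Å for H7-H9 at the transition state, made without this reaction, came out exactly right. For the bond at the carbon with the cyano group, the class card's estimate of 1.89 Å for C9-H9 at the transition state, made without this reaction, came out 0.01 Å too long. For the bond at the ring carbon, the class card's estimate of 1.72 Å for C7-H7 at the transition state, made without this reaction, came out 0.04 Å too long.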